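`COC/[CH:5]=[CH:7]/[CH:1]=[CH:3]/C.FC(F)[CH:6]=[O:8]`

Both reactions start from the same aldehyde, `O=CC(F)F`, and both dienes have the same chain of four carbons, C5, C7, C1 and C3, with a methyl group on C3. Here is the reaction for the methoxymethyl member: `COC/[CH:5]=[CH:7]/[CH:1]=[CH:3]/C.FC(F)[CH:6]=[O:8]>>COC[C@H:5]1[CH:7]=[CH:1][C@@H:3](C)[O:8][C@@H:6]1C(F)F`. In each reaction C5-C6 forms and C3-O8 forms, closing a ring of six atoms: C5, C7, C1, C3, O8 and C6. C7-C1 rises to a double bond, while C5-C7, C1-C3 and C6-O8 each drop to a single bond.

The one change sits on C5 itself, an atom that gains a bond. In the methoxymethyl member, `C/[CH:3]=[CH:1]/[CH:7]=[CH:5]/COC`, C5 is joined to a carbon that carries a methoxy group. In the acetoxy member, `C/[CH:3]=[CH:1]/[CH:7]=[CH:5]/OC(C)=O`, C5 is joined directly to the oxygen of an ester group. What does this swap do to the barrier? And what happens at the two new bonds, C5-C6 at the changed carbon and C3-O8 at the methyl end of the diene?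

Start with the energies: unless something else is named, an energy here is an electronic energy at ωB97M-V/def2-TZVP on geometries from B3LYP-D3(BJ)/def2-SVP in the gas phase and a barrier is counted from the separated molecules. Between these two dienes, going from the acetoxy member to the methoxymethyl member lowers the barrier in electronic energy above the separated molecules at ωB97M-V/def2-TZVP//B3LYP-D3(BJ)/def2-SVP in the gas phase by 1.3 kcal/mol, from 18.4 kcal/mol to 17.1 kcal/mol.

Now the transition states. Each member has an exo transition state, with a ring of six reacting atoms. To follow the bonds, note that the bond orders are of Wiberg's kind, in the IAO basis, at B3LYP-D3(BJ)/def2-SVP. A chemist who has just changed the group on C5 looks at C5-C6, then at C3-O8, then at how evenly the two are made. Side by side, the two members are about the same in the mean share of their change in bond order that the two forming bonds have made, the share of its change in bond order that C5-C6 has made, the share of its change in bond order that C3-O8 has made and the synchronicity, all at the transition state. As for the position on the path, the transition state is early in both members.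

Where does each reaction end up? The products are `COC[C@H]1C=C[C@@H](C)O[C@@H]1C(F)F` and `CC(=O)O[C@H]1C=C[C@@H](C)O[C@@H]1C(F)F`, and for this pair the reaction energy in electronic energy between the separate, relaxed molecules of the two sides at ωB97M-V/def2-TZVP//B3LYP-D3(BJ)/def2-SVP in the gas phase for the acetoxy member, -32.6 kcal/mol, is higher than that for the methoxymethyl member, -34.6 kcal/mol.

A second pair of barriers comes from the geometry calculation itself, where the barrier in electronic energy above the separated molecules at B3LYP-D3(BJ)/def2-SVP in the gas phase for the methoxymethyl member, 9.2 kcal/mol, is lower than that for the acetoxy member, 12.0 kcal/mol.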